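Three bonds have to be made or broken in `C1COC([C:3]2=[CH:1][CH2:5]C[CH2:4]2)O1>>C1COC([C:3]2=[CH:4]C[CH:5]=[CH:1]2)O1.[H][H]`: H4-H5, H4-C4 and C5-H5. The step drawn here, read from left to right, is a loss of dihydrogen from a five-membered ring (a 1,4-elimination across the ring).

The left side is one molecule, a cyclopentene whose ring runs from C3 to C1, on to C5, through an unlabelled methylene carbon to C4 and back to C3, with the double bond drawn between C3 and C1. C3 carries a dioxolane ring, a five-membered ring with two oxygens, attached through the carbon that stands between those oxygens. The right side is two molecules: a cyclopentadiene with the dioxolane ring on C3, and dihydrogen. The new bond is H4-H5, between two hydrogens that start on different carbons. H4-C4 breaks, and C5-H5 breaks. C4-C3 rises to a double bond, C1-C5 rises to a double bond, and C3-C1 drops to a single bond. H4 sits on C4 and H5 on C5, with the methylene carbon between these two atoms. On the left, C4 and C5 each carry two hydrogens; on the right, each carries one. C4 is bonded to C3, the carbon with the dioxolane ring, and C5 to C1, which carries one hydrogen.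

Reaction energies are differences between the separate, relaxed molecules of the two sides; electronic energies in the gas phase are used throughout; only the level of the energy changes: the geometries are those of B3LYP-D3(BJ)/def2-SVP. From B3LYP/def2-SVP to B3LYP-D3(BJ)/def2-SVP this step's reaction energy goes from 31.8 kcal/mol to 33.1 kcal/mol: a shift of +1.3 kcal/mol. Over 210 counted steps of this class, shifts run from +1.4 kcal/mol to +2.1 kcal/mol in eight cases of ten, with a median of +1.7 kcal/mol; this step, one of those counted, lies under that span. On a further step of the class, add 1.7 kcal/mol to the value at B3LYP/def2-SVP, and the result estimates its reaction energy at B3LYP-D3(BJ)/def2-SVP, allowing 0.4 kcal/mol (how far the span above reaches from its median); the margin tells how well the one level can stand in for the other in this class, not how accurate either is. Worked on this step, 31.8 kcal/mol plus 1.7 kcal/mol makes 33.5 kcal/mol; at B3LYP-D3(BJ)/def2-SVP the calculation gives 33.1 kcal/mol; 0.4 kcal/mol apart, inside the margin; since the margin is the span's longer side, a step beyond the end nearer the median can still lie inside it.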